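`C[C:6]#[N+:9][N-:4][C:2](C)=[C:7](C)[CH3:8]`

H8-C6 has to be made and H8-C8 broken in `C[C:6]#[N+:9][N-:4][C:2](C)=[C:7](C)[CH3:8]>>C/[CH:6]=[N:9]/[N:4]=[C:2](/C)[C:7](C)=[CH2:8]`. The step drawn here, read from left to right, is a [1,6] shift of hydrogen from a methyl group, cis to the dipole on the far carbon of the vinyl group, to the nitrile carbon of an N-vinyl nitrile imine, giving an azine. This shift is one of two rival steps of this nitrile imine, and this calculation does not show it to beat the other, ring closure to a 4H-pyrazole.

What stands at the reacting atoms of the reactant? C6 bears a methyl group and is triple-bonded to N9, which carries the formal positive charge. N4 carries the formal negative charge and is singly bonded to N9 and to C2. C2 bears a methyl group and is double-bonded to C7. C7 bears two methyl groups; C8 is one of them, and H8 is one of its three hydrogens.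

What is new in the product? The former H8 now stands on C6, and N9-C6 is drawn double. C8-C7 rises to a double bond, which makes C8 a methylene end. C2-N4 rises to a double bond, and C7-C2 drops to a single bond. The azine carries no formal charges.

Barriers from the reactant at its lowest located minimum, in electronic energy, in the gas phase, on geometries optimised at B3LYP-D3(BJ)/def2-SVP. From B3LYP/def2-SVP to B3LYP-D3(BJ)/def2-SVP this step's barrier goes from 25.4 kcal/mol to 23.7 kcal/mol: by -1.7 kcal/mol. The moves of 99 steps computed alike in its class have the median -2.5 kcal/mol; eight of ten moves range from -3.3 kcal/mol to -0.9 kcal/mol: this step lies inside that span. Take the barrier at B3LYP/def2-SVP of a next step computed alike and add the median of its class; the barrier at B3LYP-D3(BJ)/def2-SVP should lie within 1.6 kcal/mol of that: no fewer than eight of ten counted steps lay within the allowance. This step's own barriers, 25.4 kcal/mol at B3LYP/def2-SVP and 23.7 kcal/mol at B3LYP-D3(BJ)/def2-SVP, differ by 1.7 kcal/mol; counting the median in, the sum is 22.9 kcal/mol, the distance 0.8 kcal/mol: within the allowance. This step is one of the 99 steps counted.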